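Reading the groups off `FC[C:6](CF)=[O+:4][O-:1].FC(F)C[OH:9]>>FC[C:6](CF)([O:4][OH:1])[O:9]CC(F)F`: C6 carries two fluoromethyl groups and is double-bonded to O4, which carries the formal plus charge and holds O1, the atom with the formal minus charge. C6 bears no hydrogen, only carbon neighbours and O4. On the other side O9 carries H9 and a methylene group that leads to a difluoromethyl end. Partner A is `[O-:1][O+:4]=[C:6](CF)CF`, which bears O1, O4 and C6, and partner B is `[OH:9]CC(F)F`, which bears H9 and O9. As drawn, from left to right, this step is an addition of the O-H bond of a single water or alcohol molecule across a carbonyl oxide, computed in the gas phase.

What has to change: C6-O9 forms, O1-H9 forms, O9-H9 breaks, and C6-O4 drops to a single bond. Open questions for later me: which partner gives electrons? Does H9 leave O9 and reach O1 in one motion? How far has each bond come at the saddle point, and how high is that point?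

The optimised saddle point has lengths of 2.05 Å for C6-O9 and 1.35 Å for O1-H9 and 1.12 Å for O9-H9 at the transition state, with a single imaginary frequency of 629i cm-1. For scale, the path ends with C6-O9 measuring 1.41 Å at the product end of the path and O1-H9 measuring 0.97 Å, and for O9-H9 the reference is O9-H9 measuring 0.99 Å at the reactant end of the path. On the hydrogen question, the path has a single stage, and along the path O1-H9 and O9-H9 change together. Which bond carries the motion in the imaginary mode? O1-H9 makes up 59% of the stretching of the three forming and breaking bonds in the imaginary mode, while O9-H9 makes up 34% of the stretching of the three forming and breaking bonds in the imaginary mode, and C6-O9 makes up 7% of the stretching of the three forming and breaking bonds in the imaginary mode.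

How far in bond order? Charges are IAO charges and bond orders are Wiberg bond orders in the IAO basis, at B3LYP-D3(BJ)/def2-SVP. C6-O9 has covered 32% of the way to its product bond order at the transition state, O1-H9 has covered 29% of the way to its product bond order, and O9-H9 has covered 27% of the way to its product bond order. On average the three forming and breaking bonds stand at 29% of their change in bond order, and the saddle point is early.

Orbitals give one handle on the electron question: the gap from the HOMO of partner A to the LUMO of partner B at B3LYP-D3(BJ)/def2-SVP, 8.1 eV, is larger than the gap from the HOMO of partner B to the LUMO of partner A at B3LYP-D3(BJ)/def2-SVP, 5.6 eV. The partners carry a net charge of -0.01 e on partner A at the transition state and a net charge of 0.01 e on partner B at the transition state.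

How high is the saddle point, then? Unless something else is named, barriers are counted from the separated molecules and given in electronic energy, in the gas phase, at ωB97M-V/def2-TZVP//B3LYP-D3(BJ)/def2-SVP. The calculation gives a barrier that comes to -4.0 kcal/mol in electronic energy above the separated molecules at ωB97M-V/def2-TZVP//B3LYP-D3(BJ)/def2-SVP in the gas phase. The second figure to keep is a barrier that comes to 10.9 kcal/mol in electronic energy above the complex of the two partners at ωB97M-V/def2-TZVP//B3LYP-D3(BJ)/def2-SVP in the gas phase. The minus sign means that the saddle point lies below the separated molecules, which first bind to a complex 14.9 kcal/mol below them.

What does bending each partner into shape cost? The electronic distortion energy of partner B at B3LYP-D3(BJ)/def2-SVP in the gas phase, 13.7 kcal/mol, is smaller than that of partner A, 15.9 kcal/mol. Against that stands an electronic interaction energy of -38.7 kcal/mol between the two distorted partners at the transition state at B3LYP-D3(BJ)/def2-SVP in the gas phase.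

Where does the step end? The calculation closes it with a reaction energy that comes to -48.3 kcal/mol in electronic energy between the separate, relaxed molecules of the two sides at ωB97M-V/def2-TZVP//B3LYP-D3(BJ)/def2-SVP in the gas phase.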